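Study notes, azide plus propyne. Start at the reactant end: two separate molecules, an aryl azide and propyne, with no bond between them. With labels on the reacting atoms, the whole step is `Clc1ccc([N:3]=[N+:8]=[N-:4])cc1.C[C:1]#[CH:5]>>C[c:1]1[n:4][n:8][n:3](-c2ccc(Cl)cc2)[cH:5]1`. As drawn, from left to right, this step is a 1,3-dipolar cycloaddition of an azide to an alkyne.

Reading the left side atom by atom. The azide is a chain of three nitrogens, N3, N8 and N4. N3 carries the para-chlorophenyl group, N8 in the middle has the formal plus charge, and N4 at the end of the chain has the formal minus charge. N8-N4 is drawn as a double bond. On the benzene ring the chlorine stands opposite N3, and nothing changes at that carbon in the drawing. In the alkyne, C1 carries the methyl group and C5 carries the one hydrogen, and C5-C1 is drawn as a triple bond.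

Now the right side. Two new bonds are drawn, N3-C5 and N4-C1, so each end of the azide chain picks up one alkyne carbon. The product holds a five-membered ring of three nitrogens and two carbons. The aryl group stays on N3, the methyl group stays on C1, and C5 keeps its hydrogen. N8-N4 and C5-C1 both stand inside the new ring. Every atom of the two molecules ends up in the product, and the drawing shows nothing leaving.

Two notes to self for everything below. Convention for energies: what follows is electronic energy at B3LYP-D3(BJ)/def2-SVP in the gas phase wherever nothing else is named, with each barrier counted from the complex of the two partners. Convention for bonds: by bond order is meant the Wiberg bond order in the IAO basis, by charge the IAO charge. The path runs in one stage.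

Where does the transition state lie? The transition state lies at 31% of the stretch of the path in which the bonds change.

Take the pairs N3 with C5 and N4 with C1: 31% of the way along the stretch of the path in which the bonds change the electronic energy at B3LYP-D3(BJ)/def2-SVP in the gas phase lies 20.1 kcal/mol above the complex of the two partners; N3-C5 measures 2.21 Å (bond order 0.27), N4-C1 measures 2.15 Å (0.31).

How high is the barrier? The calculation gives a barrier of 20.1 kcal/mol in electronic energy above the complex of the two partners at B3LYP-D3(BJ)/def2-SVP in the gas phase. Right beside it stands a barrier of 24.4 kcal/mol in electronic energy above the complex of the two partners at ωB97M-V/def2-TZVP//B3LYP-D3(BJ)/def2-SVP in the gas phase.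

How far have the bond changes come at the transition state? Judged by how far the bond changes have come at the transition state, 23% on average (under 40% early, over 60% late), the transition state is early; the per cent of the stretch says where it lies on the way, which is another measure.

Same atoms again, N3 with C5 and N4 with C1: 75% of the way along the stretch of the path in which the bonds change the electronic energy at B3LYP-D3(BJ)/def2-SVP in the gas phase lies 14.9 kcal/mol below the complex of the two partners; N3-C5 measures 1.78 Å (bond order 0.85), N4-C1 measures 1.59 Å (0.99).

Mind: the point at 75% of that stretch is not the path's end: its energy stands 50.2 kcal/mol above the minimum at the product end of the path. The step comes out with a reaction energy in electronic energy between the minima at the two ends of the path at B3LYP-D3(BJ)/def2-SVP in the gas phase that comes to -65.1 kcal/mol.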